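Groups at the reacting atoms first, straight from the drawing. In `C/[N+:9]([CH2-:6])=[CH:7]/c1ccc(F)cc1`, N9 carries a methyl group and the formal plus charge; its double bond runs to C7, which bears a para-fluorophenyl group and one hydrogen, and its other carbon, C6, is a methylene end with the formal minus charge. In `FC(F)(F)[CH:8]=[CH2:4]`, C8 bears the trifluoromethyl group and one hydrogen, and its double bond runs to C4, the methylene end of the alkene. The product side is the one molecule `C[N:9]1[CH2:6][C@H:8](C(F)(F)F)[CH2:4][C@@H:7]1c1ccc(F)cc1`, a pyrrolidine with its methyl group on N9.

As drawn, from left to right, this step is a 1,3-dipolar cycloaddition of an azomethine ylide to an alkene.

Two new bonds stand on the product side. C7-C4 forms between the carbon with the aryl group and the methylene end of the alkene. C6-C8 forms between the methylene end of the ylide and the carbon with the trifluoromethyl group. C7-N9 drops to a single bond, and C4-C8 drops to a single bond. As drawn, every pair of atoms bonded on the reactant side is still bonded on the product side. The new ring runs N9, C6, C8, C4, C7, with C4 as the methylene between the two substituted carbons, C7 and C8, each drawn as a stereocentre with a defined configuration. N9 and C6 carry no formal charge on the product side.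

Throughout this class two molecules become one; energies, geometries and harmonic frequencies alike come from B3LYP-D3(BJ)/def2-SVP, gas phase; for both reaction energies the reactant side's energy is taken off the product side's: a difference between the separate, relaxed molecules of the two sides; 298.15 K, every species an ideal gas at 1 atm. For this step the calculation gives a reaction energy of -69.8 kcal/mol in electronic energy and of -50.9 kcal/mol in free energy: its correction is +18.9 kcal/mol. The entropy term alone comes to +15.0 kcal/mol: the product is one molecule where two moved and turned freely, and that motion is now vibration; beside the entropy term stands +3.9 kcal/mol of zero-point energy and thermal enthalpy. Whatever the class, over 22,021 computed steps in which two molecules become one, the largest with 28 non-hydrogen atoms, the correction has a median of +18.1 kcal/mol, and four in five lie between +16.1 kcal/mol and +19.7 kcal/mol; without a class to go by, the estimate is the electronic reaction energy plus 18.1 kcal/mol, give or take 2.0 kcal/mol. That margin comes from the classes counted, most of them cycloadditions, and does not hold for every class: many steps that join two molecules add only about 15 kcal/mol. +18.7 kcal/mol is the median correction of 449 counted steps of this one class; four in five of them lie from +17.6 kcal/mol to +19.7 kcal/mol; the step told here stands inside that range. For a further step of the class: add 18.7 kcal/mol to its electronic reaction energy to obtain the one in free energy; margin 1.1 kcal/mol, as far as that range reaches from the median; the two margins come from how far the corrections scatter; the error of the level itself is in neither. For this step the coarser estimate is -51.7 kcal/mol, the computed value -50.9 kcal/mol: 0.8 kcal/mol away, inside the coarser rule's margin of 2.0 kcal/mol. Worked with the class's median, -69.8 kcal/mol plus 18.7 kcal/mol comes to -51.1 kcal/mol, 0.2 kcal/mol from the computed -50.9 kcal/mol, inside the class's margin of 1.1 kcal/mol; the nearer estimate is the class's.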